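How high is the barrier at the central bond of each compound on our bench this week? Each shows a turn around the bond between two aromatic rings, by way of the flat form. I am sending you the numbers along with the drawings, and you can follow every atom by its label. OrbMol v2 (a neural network potential) produced both geometries and energies.

Start with compound P, `CC(C)(C)NC(=O)NCCNc1nc[cH:3]c(-[c:2]2[nH]c(C3CC3)[n:6][c:8]2-[c:7]2[cH:1]ccc[c:5]2Cl)n1`. C8 belongs to an imidazole ring and C7 to a benzene ring, and the single bond C8-C7 is the axis. Around C8-C7 of compound P, C5 bears a chlorine, C1 bears a hydrogen, C2 bears an aryl ring and N6 is bare. The aryl ring on C2 is a pyrimidine carrying a chain that ends in a tert-butyl urea. The imidazole holds a cyclopropyl group on the carbon between its nitrogens, and its other nitrogen carries a hydrogen. The cyclopropyl group and the urea chain both sit away from the axis.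

Next comes compound Q, `C[S@@+]([O-])c1c(C(=O)NN2CCCCC2)[n:9][c:15](-[c:14]2[c:10]([Cl:12])cc(Cl)c[cH:13]2)[n:11]1-c1ccc(Cl)cc1`. Here C15 is the imidazole carbon between the ring nitrogens, and C14 belongs to a benzene ring. Around C14-C15 of compound Q, N11 bears an aryl ring, N9 is bare, C10 bears a chlorine and C13 bears a hydrogen. A further chlorine sits para to C14, away from the axis, and the aryl ring on N11 has a chlorine at its para position. The remaining imidazole carbons hold a methyl sulfoxide and a carbonyl group whose amide nitrogen is bonded to the nitrogen of a piperidine ring.

Last is compound R, `CC[N:20]([CH2:19]C)[c:24]1ccn[cH:17][c:18]1-[c:21]1[c:22](Cl)nc[n:25]1-[c:16]1ccc(S(C)(=O)=O)c[cH:23]1`. The bond C18-C21 joins a pyridine ring to an imidazole ring. Next to the axis of compound R, C22 bears a chlorine, N25 bears an aryl ring, C24 bears a nitrogen substituent and C17 bears a hydrogen. The pyridine nitrogen sits next to C17, and the remaining imidazole nitrogen sits next to C22. N20 carries a pair of ethyl groups, and the aryl ring on N25 is a benzene ring with a methyl sulfone para to N25.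

How do the barriers rank across the set? To answer that, walk each molecule over the top of its path, edge by edge. At the saddle point C2 of compound P faces C1 and N6 faces C5. Where C2 of compound P passes C1, the nearest approach is H3···H1 at 2.01 Å. The twist of one ring against the other of compound P goes from about 75° in the form it leaves to 9° in the transition structure and to about 90° in the form it reaches.

Turn now to the next drawing. Going through the plane brings C10 of compound Q past N9 and C13 past N11. At the saddle point, where C10 of compound Q meets N9, Cl12···N9 is down to 2.86 Å. The twist of one ring against the other of compound Q goes from about 75° in the form it leaves to 0° at the saddle and to about 80° in the form it reaches.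

The last drawing takes a few extra lines. At the transition state C24 of compound R faces N25 and C17 faces C22. On the edge where C24 of compound R faces N25, the closest contact at the saddle point is H19···H23 at 2.64 Å. At the saddle point the angle between the two ring planes of compound R comes to 12°; it is about 60° in the form it leaves and about 60° in the form it reaches. N20-C24 of compound R turns as well on the way, and a turn about N25-C16 of compound R comes with the motion.

The potential imitates ωB97M-V/def2-TZVPD. Now for the energies, read in the order of the drawings. Gas-phase electronic energy is meant, counted from the starting minimum. The computation yields a barrier of 12.0 kcal/mol for compound P and a saddle point 7.0 kcal/mol above the start for compound Q. The list ends with a saddle point 23.2 kcal/mol above the start for compound R. One starting conformer of each molecule was followed.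

The end points of the steps complete the picture. The step of compound P ends 1.3 kcal/mol above its start. The end minus the start of compound Q comes to 0.2 kcal/mol, and the two count as level. The end of compound R lies 5.7 kcal/mol above the start. Each molecule has a single computed transition state here, and others may exist. Now the question of order has its answer. Ranked by rising barrier: compound Q, compound P, compound R. Keep the drawings beside that list when you read it. These are different molecules, so a gap in barrier need not come from the axis alone.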